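Student: How high is the barrier of this step, and how far does that number differ from one level of theory to another?

Tutor: Let us start with the drawing: `C[C:9]#[N+:1][CH2-:2].c1cncc([C:8]#[CH:6])c1>>C[C:9]1=[N:1][CH2:2][C:8](c2cccnc2)=[CH:6]1`. In the smaller partner on the left, C9 carries a methyl group and is joined to N1, which bears a positive formal charge. N1 is bonded in turn to C2, a methylene end with a negative formal charge. In the other partner, C8 carries the pyridine ring, and C6 is the terminal alkyne carbon, with its hydrogen. Now compare the two sides of the arrow. Two bonds form, C9-C6 and C2-C8. The atoms C9, N1, C2, C8 and C6 then make up a ring of five atoms, with the methyl group on C9 and the pyridine ring on C8. C6-C8 and C9-N1 are each drawn triple on the left and double on the right.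

The step drawn here, read from left to right, is a 1,3-dipolar cycloaddition of a nitrile ylide to an alkyne.

The saddle point and the minima on both sides were optimised at B3LYP-D3(BJ)/def2-SVP. The energies at M06-2X/6-311+G(d,p) and ωB97X-D/def2-SVP are single points on those same geometries. That leaves three questions for you to keep in mind. Which way does the barrier shift at each of the other two levels, and by how much? How high is the barrier at each level? And what reaction energy does each level give?

What follows is electronic energy at B3LYP-D3(BJ)/def2-SVP in the gas phase, with each barrier counted from the separated molecules, wherever nothing else is named.

Take the shifts in turn, beginning with M06-2X/6-311+G(d,p). From B3LYP-D3(BJ)/def2-SVP to M06-2X/6-311+G(d,p)//B3LYP-D3(BJ)/def2-SVP the barrier, counted from the separated molecules, rises by 2.7 kcal/mol; both barriers are in electronic energy in the gas phase. Now the remaining level: from B3LYP-D3(BJ)/def2-SVP to ωB97X-D/def2-SVP//B3LYP-D3(BJ)/def2-SVP the barrier, counted from the separated molecules, rises by 2.3 kcal/mol; both barriers are in electronic energy in the gas phase.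

With the shifts in hand, we can turn to the barriers themselves, in the same order of levels, with the geometry's own level at the head. On the geometries optimised at B3LYP-D3(BJ)/def2-SVP, the saddle point's and those of the minima on both sides, the barrier in electronic energy above the separated molecules in the gas phase comes to 3.7 kcal/mol at B3LYP-D3(BJ)/def2-SVP, 6.4 kcal/mol at M06-2X/6-311+G(d,p) and 6.0 kcal/mol at ωB97X-D/def2-SVP.

Finally, what separates the two sides of the arrow? For the open partners and the five-membered ring, the calculation arrives at a reaction energy of -94.5 kcal/mol in electronic energy between the separate, relaxed molecules of the two sides at B3LYP-D3(BJ)/def2-SVP in the gas phase. Next comes a reaction energy of -94.7 kcal/mol in electronic energy between the separate, relaxed molecules of the two sides at M06-2X/6-311+G(d,p)//B3LYP-D3(BJ)/def2-SVP in the gas phase. The third entry is a reaction energy of -102.2 kcal/mol in electronic energy between the separate, relaxed molecules of the two sides at ωB97X-D/def2-SVP//B3LYP-D3(BJ)/def2-SVP in the gas phase.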